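`CC[N+:8](=[CH2:1])[O-:2].C[C:6](C)=[N:9]C(F)(F)F`

Let us begin with the ring of atoms in which the bonds change. It has five members: C1, N8 and O2 come from one molecule, C6 and N9 from the other, and we draw them in a circle on the board. Here is the step as drawn: `CC[N+:8](=[CH2:1])[O-:2].C[C:6](C)=[N:9]C(F)(F)F>>CC[N:8]1[CH2:1][C:6](C)(C)[N:9](C(F)(F)F)[O:2]1`. The step drawn here, read from left to right, is a 1,3-dipolar cycloaddition of a nitrone to an imine. This way round is computed here as a rival to the other one; whether partners of these two kinds take it in an experiment is not said here.

We read the molecule on the left. N8 carries the ethyl group and the formal positive charge; it is double-bonded to C1, a methylene end, and single-bonded to O2, which bears the formal negative charge. In the molecule on the right, C6 carries two methyl groups and is double-bonded to N9, and N9 carries the trifluoromethyl group.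

Now we join the ends. C1 meets C6 and a new bond forms; O2 meets N9 and a new bond forms. The product has N8, C1, C6, N9 and O2 in a ring of five atoms, with the ethyl group on N8, the two methyl groups on C6 and the trifluoromethyl group on N9. In that ring C1-N8 drops to a single bond, and C6-N9 drops to a single bond. The path we follow is the exo one, with the trifluoromethyl group on N9 pointing away from N8. The drawing leaves two matters open for us: where the transition state lies, and how the two new bonds share out their change.

Two conventions go on the board now. The level is B3LYP-D3(BJ)/def2-SVP in the gas phase and the energies are given in electronic energy, unless something else is named; a barrier is counted from the complex of the two partners. Bond orders are Wiberg bond orders in the IAO basis.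

We put our fingers on C1 and C6, then on O2 and N9. At 2% of the stretch of the path in which the bonds change the electronic energy at B3LYP-D3(BJ)/def2-SVP in the gas phase is 11.8 kcal/mol above the complex of the two partners, with C1-C6 at 2.63 Å (bond order 0.06), O2-N9 at 2.56 Å (0.04).

Where does the transition state lie? The transition state comes at 51% of the stretch of the path in which the bonds change. Judged by how far the bond changes have come at the transition state, 51% on average (under 40% early, over 60% late), the transition state is central; the per cent of the stretch says where it lies on the way, which is another measure.

And how high does the climb reach? The climb comes out as a 27.3 kcal/mol barrier in electronic energy above the complex of the two partners at B3LYP-D3(BJ)/def2-SVP in the gas phase. Beside it stands a 31.2 kcal/mol barrier in electronic energy above the complex of the two partners at ωB97M-V/def2-TZVP//B3LYP-D3(BJ)/def2-SVP in the gas phase.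

Do C1-C6 and O2-N9 change together or one after the other? Along the path C1-C6 changes before O2-N9. For each bond on its own, C1-C6 reaches half of its change at 42% of the stretch of the path in which the bonds change, and O2-N9 reaches half of its change at 67% of that stretch.

We return to C1-C6 and O2-N9 for one more look. At 98% of the stretch of the path in which the bonds change the electronic energy at B3LYP-D3(BJ)/def2-SVP in the gas phase is 24.3 kcal/mol above the complex of the two partners, with C1-C6 at 1.57 Å (bond order 0.93), O2-N9 at 1.60 Å (0.81). The point at 98% of that stretch is not the path's end: its energy stands 4.6 kcal/mol above the minimum at the product end of the path. The calculation gives a reaction energy of 19.7 kcal/mol in electronic energy between the minima at the two ends of the path at B3LYP-D3(BJ)/def2-SVP in the gas phase.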